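Here is the reaction we look at today: `C[C:1](=[O:3])[CH:5]=[C:10]=[O:4].CS[C:8]#[C:6]C>>CS[c:8]1[c:10](=[O:4])[cH:5][c:1](C)[o:3][c:6]1C`. Which bonds have to be made, and which have to be given up? Two bonds form, O3-C6 and C10-C8, and you can see at once that no bond breaks outright. Everything else is a change of bond order. Take the ketene on the left. O3 is the oxygen of the acetyl group, double-bonded to C1 as drawn. C1 carries a methyl group and is joined by a single bond to C5, and C5, with its one hydrogen, is double-bonded to C10. C10 is the central carbon of the ketene, with a second double bond to O4. Now the alkyne on the right: C8 carries a sulfur atom with a methyl group, C6 carries a methyl group, and a triple bond joins them. What has to happen to that triple bond? C6-C8 drops from a triple to a double bond. And on the ketene side? O3-C1 drops to a single bond, C1-C5 rises to a double bond, and C5-C10 drops to a single bond. C10-O4 is drawn as a double bond on both sides. Which end of the alkyne goes where? C6, the methyl end, takes O3, and C8, the sulfur end, takes C10. The product is a six-membered ring. Walk round it and you meet O3, C1, C5, C10, C8, C6 and then O3 again. Four of those atoms come from the ketene and two from the alkyne. O4 stays outside the ring as the carbonyl oxygen on C10. Does a hydrogen have to shift? No: C5 has its one hydrogen on both sides of the arrow. How high is the barrier for all of this?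

Each number in a solvent rests on single points at the gas-phase geometries, in electronic energy at B3LYP-D3(BJ)/def2-SVP, and is set against the gas phase; the barrier is counted from the complex of the two partners; up to 0.5 kcal/mol counts as about the same. The calculation gives this step a barrier of 20.4 kcal/mol in the gas phase. In the product C8 still carries its sulfur atom and C6 its methyl group. In the conductor-like model acetonitrile raises the barrier by 1.5 kcal/mol and toluene raises it by 0.7 kcal/mol. In SMD acetonitrile raises the barrier by 1.1 kcal/mol and toluene raises it by 0.1 kcal/mol: the second counts as about the same as in the gas phase. Between the conductor-like model and SMD the barrier differs most for toluene: by 0.6 kcal/mol, SMD's being the lower. By charge is meant the IAO charge. The labelled atoms are C1, O3, C5, C10 and O4 of the ketene and C6 and C8 of the alkyne, and the bonds that change at them are O3-C6 and C10-C8, which form, and C1-C5, O3-C1, C5-C10, C6-C8 and C10-O4, whose bond orders change. At the transition state the labelled atoms bear about as much charge, signs aside, as at the reactant end of the path. Take 100 steps computed alike whose labelled atoms bear about as much charge, signs aside, at the transition state: acetonitrile in the conductor-like model lowers the barrier in 47 of them, leaves it about the same in 35 and raises it in 18; this step is among the 18 with the higher barrier; in SMD acetonitrile raises this step's barrier.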